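A: Both reactants, `[H]/[N:9]=[C:5](\C)C[CH:4](N)[NH2:1]` and `[H]/N=C\[CH:4]([NH2:1])C/[C:5](C)=[N:9]/[H]`, share one frame: C4 and C5 are joined through one methylene carbon, C5 bears a methyl group and a double bond to N9, and C4 bears H4 and the amine nitrogen N1. The one difference is the remaining group on C4: an amino group in the amino member and an iminomethyl group in the iminomethyl (cis) member.

B: So the change sits on a reacting atom?

A: Yes, on C4 itself, an end of the bond C4-H4 that breaks. C5-H4 and N9-H1 form, and N1-H1 breaks as well. C4-N1 rises to a double bond and C5-N9 drops to a single bond. The reacting atoms form a ring of six atoms at the transition state.

B: What would one expect from the structures?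

A: The forecaster reasoned that the second amino group would make C4 strongly electron-rich and would loosen C4-H4. The forecaster expected the two nitrogens on C4 to share the positive character of the new double bond effectively, and it pictured much of that at the transition state. For the iminomethyl group the forecaster expected a pull of density away from C4-H4 and a weaker stabilization from conjugation. The forecaster concluded that the amino member would have the lower barrier, and it guessed a definite gap between the two. Unless something else is named, an energy here is an electronic energy at ωB97M-V/def2-TZVP on geometries from B3LYP-D3(BJ)/def2-SVP in the gas phase, and a barrier is counted from the minimum at the reactant end of the path.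

B: Which member has the lower barrier?

A: The blind forecast that the amino member would have the lower barrier holds: the barrier in electronic energy above the minimum at the reactant end of the path at ωB97M-V/def2-TZVP//B3LYP-D3(BJ)/def2-SVP in the gas phase for the amino member, 61.2 kcal/mol, is lower than that for the iminomethyl (cis) member, 63.7 kcal/mol.

B: And the size of the gap?

A: The barrier in electronic energy above the minimum at the reactant end of the path at ωB97M-V/def2-TZVP//B3LYP-D3(BJ)/def2-SVP in the gas phase of the iminomethyl (cis) member lies 2.5 kcal/mol above that of the amino member. The blind forecast of 4.0 kcal/mol for the gap by which the amino member would lie below the other, both barriers taken in electronic energy above the minimum at the reactant end of the path at ωB97M-V/def2-TZVP//B3LYP-D3(BJ)/def2-SVP in the gas phase, came out 1.5 kcal/mol too large, which counts as a hit.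

B: Now the transition states, bond by bond. The group stands on C4. How long is C4-H4 in each?

A: C4-H4 at the transition state of the iminomethyl (cis) member, 1.66 Å, is shorter than that bond at the transition state of the amino member, 1.74 Å.

B: H4 is the hydrogen passing from C4 to C5. How long is C5-H4?

A: C5-H4 at the transition state of the amino member, 1.51 Å, is longer than that bond at the transition state of the iminomethyl (cis) member, 1.38 Å.

B: What of N9-H1 and N1-H1?

A: By bond order is meant the Wiberg bond order in the IAO basis, at B3LYP-D3(BJ)/def2-SVP. The two members are about the same in the N9-H1 distance, the N1-H1 distance, the mean share of their change in bond order that the four forming and breaking bonds have made and the synchronicity, all at the transition state.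

B: How do C4-H4 and C5-H4 each stand beside N9-H1 in the amino member?

A: At the transition state of the amino member, C4-H4 is further along than N9-H1, and at the transition state of the amino member, C5-H4 is further along than N9-H1.

B: And in the iminomethyl (cis) member?

A: At the transition state of the iminomethyl (cis) member, C4-H4 is further along than N9-H1, and at the transition state of the iminomethyl (cis) member, N9-H1 is less advanced than C5-H4.

B: Where does each step end?

A: The reaction energy in electronic energy between the minima at the two ends of the path at ωB97M-V/def2-TZVP//B3LYP-D3(BJ)/def2-SVP in the gas phase for the iminomethyl (cis) member, -0.4 kcal/mol, is higher than that for the amino member, -7.8 kcal/mol.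

B: Does the C4-H4 distance at the transition state go along with the barrier here?

A: In this pair the lower barrier in electronic energy above the minimum at the reactant end of the path at ωB97M-V/def2-TZVP//B3LYP-D3(BJ)/def2-SVP in the gas phase goes with the longer C4-H4 distance at the transition state.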